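`COC(=O)[C:4]#[N+:5][N-:7]C.FC(F)(F)[C:6]#[CH:1]`

Two bonds have to be made in this case, C4-C6 and N7-C1, and none has to be broken outright. The first partner, `COC(=O)[C:4]#[N+:5][N-:7]C`, carries a methyl ester group on C4, which is drawn with a triple bond to the positively charged N5; N5 in turn is joined to the negatively charged N7, which bears a methyl group. The second partner, `FC(F)(F)[C:6]#[CH:1]`, is a terminal alkyne in which C6 holds the trifluoromethyl group and C1 holds the hydrogen. Joining C4 to C6 and N7 to C1 closes a ring of five atoms, the pyrazole ring of `COC(=O)[c:4]1[n:5][n:7](C)[cH:1][c:6]1C(F)(F)F`, in which the ester group and the trifluoromethyl group stand on neighbouring ring carbons. Within that ring the drawn triple bonds of both partners are gone.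

What the drawn structures leave open can be put as four questions. Where along the path does the transition state lie? How high is it? How far have the two new bonds come there, each set against the other? And does the ring close in a single passage over one saddle point, or with a stop on the way?

Two conventions are needed to follow the path. On the bonding side, by bond order is meant the Wiberg bond order in the IAO basis, by charge the IAO charge. On the energy side, what follows is electronic energy at B3LYP-D3(BJ)/def2-SVP in the gas phase wherever nothing else is named, with each barrier counted from the complex of the two partners.

The place to start is the reactant end, where the distances between the atoms that are to be joined tell how the two partners stand: 3% into the stretch of the path in which the bonds change, the electronic energy at B3LYP-D3(BJ)/def2-SVP in the gas phase stands at 7.2 kcal/mol above the complex of the two partners; C4-C6 is 2.62 Å long (bond order 0.08), N7-C1 is 2.60 Å long (0.08).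

The next thing to locate is the top of the profile. In the calculation, the transition state lies at 22% of the stretch of the path in which the bonds change, and judged by how far the bond changes have come, the transition state is early. How do the two contacts look at that point? There, at the transition state, C4-C6 and N7-C1 are about equally far along. The height of the saddle point comes out as a barrier of 9.1 kcal/mol in electronic energy above the complex of the two partners at B3LYP-D3(BJ)/def2-SVP in the gas phase. On the same geometries, the second level of theory yields a barrier of 10.2 kcal/mol in electronic energy above the complex of the two partners at ωB97M-V/def2-TZVP//B3LYP-D3(BJ)/def2-SVP in the gas phase.

Beyond the saddle point the question of an intermediate can be taken up, and here the path runs in one stage. The midpoints of the two bond changes are located separately: C4-C6 is half changed at 51% of the stretch of the path in which the bonds change, and N7-C1 is half changed at 56% of that stretch.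

What remains is the product end, where the lengths and bond orders of the two ring bonds and the energy of the closed ring are the things to look at: 99% into the stretch of the path in which the bonds change, the electronic energy at B3LYP-D3(BJ)/def2-SVP in the gas phase stands at 84.7 kcal/mol below the complex of the two partners; C4-C6 is 1.49 Å long (bond order 1.20), N7-C1 is 1.43 Å long (1.22).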